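I start with what is drawn. One partner is `N#CC[N:3]=[N+:4]=[N-:7]`. It is an azide, and N3 carries a methylene group that bears a cyano group. N4 sits in the middle with a formal positive charge, and N7 is the terminal nitrogen with a formal negative charge. The other partner is `C[C:6]([N+](=O)[O-])=[CH2:2]`. C2 is a plain methylene end. C6 bears a methyl group and a nitro group.

Now the product, `C[C@:6]1([N+](=O)[O-])[N:7]=[N:4][N:3](CC#N)[CH2:2]1`. I trace the ring: C6, N7, N4, N3, C2, and back to C6. It has five members. N3-C2 forms. N7-C6 forms. C2-C6 drops to a single bond, and so does N3-N4. The azide end with the cyanomethyl group goes to the methylene carbon, and the terminal nitrogen goes to the carbon with the nitro group. At the saddle point the reacting atoms form a ring of five atoms.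

That settles the connectivity. Now the questions. How high is the barrier? From where do I count it? Two molecules meet here, and they can form a complex on the way. What does each level say for the same geometries?

I fix the convention before any number: energies are given in electronic energy at ωB97M-V/def2-TZVP//B3LYP-D3(BJ)/def2-SVP in the gas phase, unless something else is named, and a barrier is counted from the separated molecules.

With that zero, the calculation gives a barrier of 16.8 kcal/mol in electronic energy above the separated molecules at ωB97M-V/def2-TZVP//B3LYP-D3(BJ)/def2-SVP in the gas phase.

What does the other starting point give? The same saddle point then shows a barrier of 22.4 kcal/mol in electronic energy above the complex of the two partners at ωB97M-V/def2-TZVP//B3LYP-D3(BJ)/def2-SVP in the gas phase.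

How far apart do the two zeros lie at the level of the geometry itself? There, counted from the complex of the two partners the barrier in electronic energy at B3LYP-D3(BJ)/def2-SVP in the gas phase is 7.9 kcal/mol higher than counted from the separated molecules. One caution: in a basis of this size each partner borrows the other's basis functions once the two are close, which lowers the complex and the transition state by a few kcal/mol against the separated molecules (basis-set superposition).

Next I keep the geometries and change the level. Side by side, the barrier in electronic energy above the separated molecules in the gas phase, always with the saddle point and the minima on both sides as optimised at B3LYP-D3(BJ)/def2-SVP, comes to 11.3 kcal/mol at B3LYP-D3(BJ)/def2-SVP, 13.6 kcal/mol at M06-2X/6-31G(d), 14.5 kcal/mol at PBE0-D3(BJ)/def2-TZVP, 19.5 kcal/mol at ωB97X-D/def2-TZVP and 16.8 kcal/mol at ωB97M-V/def2-TZVP.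

I take the shifts against the geometry's own level one at a time. In electronic energy in the gas phase, the change from B3LYP-D3(BJ)/def2-SVP to M06-2X/6-31G(d)//B3LYP-D3(BJ)/def2-SVP raises the barrier, counted from the separated molecules, by 2.3 kcal/mol. In electronic energy in the gas phase, the change from B3LYP-D3(BJ)/def2-SVP to PBE0-D3(BJ)/def2-TZVP//B3LYP-D3(BJ)/def2-SVP raises the barrier, counted from the separated molecules, by 3.2 kcal/mol. In electronic energy in the gas phase, the change from B3LYP-D3(BJ)/def2-SVP to ωB97X-D/def2-TZVP//B3LYP-D3(BJ)/def2-SVP raises the barrier, counted from the separated molecules, by 8.2 kcal/mol.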